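Look at the reaction on the board with me: `C1CN(CCC1Oc1nc[n:3]c2c1onc2-c1ccc(cc1)S(C)(=O)=O)C(=O)OC(C)C.C[CH2:7][Br:9]>>O(c1nc[n+:3](c2c(noc21)-c1ccc(cc1)S(=O)(C)=O)[CH2:7]C)C1CCN(CC1)C(=O)OC(C)C.[Br-:9]`. The forecaster thought of charge on seeing these structures: two neutral molecules should become a cation and an anion. The change drawn is a halide displacement at carbon by a pyridine-type nitrogen. On the left you see the substrate and the bromoethane; on the right N3 carries the ethyl group and a positive charge, and bromide stands beside it. You can read two changes off the drawing: N3-C7 forms and C7-Br9 breaks.

Who pays for the separation of charge? The forecaster reasoned that only the attraction within the ion pair would pay for it. And what does N3 bring to the attack? The forecaster judged N3 to be a poor nucleophile. It reasoned that the second ring nitrogen and the fused isoxazole would draw electron density away, and it thought that the aryl group with its methylsulfonyl substituent would pull too. What about the electrophile? The forecaster expected the methyl group beside C7 to push the barrier up further. Bromide should be a good leaving group, but the forecaster reasoned that its departure would get help only from the attraction to the developing cation. The forecaster concluded that these points should add to the barrier.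

How should the transition state look? A weak nucleophile and a step that separates charge should both point to a late structure. The forecaster expected C7-Br9 to be clearly stretched beyond its normal length, and it expected N3-C7 to be fairly short but clearly longer than the finished bond.

Now to the calculation. The geometries and energies rest on a neural network potential named OrbMol v2. Values are gas-phase electronic energy, measured from the complex of the two partners, except where stated. How high is the climb? You get a barrier that comes to 36.2 kcal/mol. The blind forecast of 34.0 kcal/mol for the barrier lies 2.2 kcal/mol under the calculated value. The path was followed from one initial conformer.

Next, look inside the saddle point. GFN2-xTB supplied both the charges and the Wiberg bond orders. Where has the charge gone? The substrate has given up charge at the transition state, and the bromoethane has taken up charge at the transition state. The two changing bonds show a bond order of 0.35 for N3-C7 in the transition state and a bond order of 0.50 for C7-Br9.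

Take the new bond. The computation yields N3-C7 at 1.49 Å at the path's end. Next comes an N3-C7 distance of 1.97 Å in the transition structure. The guess of 2.01 Å for N3-C7 is 0.04 Å longer than the calculated value.

And the breaking bond? The computed structures give C7-Br9 at 1.96 Å at the reactant end of the path. Beside that stands a C7-Br9 distance of 2.58 Å in the transition structure. The forecast of 2.55 Å for C7-Br9 is 0.03 Å shorter than the calculated value. The potential approximates ωB97M-V with def2-TZVPD.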